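What has to be known before any energy is quoted? The structures come first. In `[H]/N=[C:4](\C)[C:6](N)(C(N)=O)/[C-:2]=[O+:3]/[H]`, C6 is a carbon with four substituents: an amino group, a carboxamide group, the imine carbon C4 and the carbon C2. C4 bears a methyl group and a doubly bonded nitrogen with one hydrogen. C2 carries a formal negative charge and is drawn with a double bond to O3, which holds a hydrogen and a formal positive charge. In `[H]/N=[C:4](C)/[C:2]([OH:3])=[C:6](/N)C(N)=O` the imine carbon sits on C2, O3 is a hydroxyl oxygen, and the formal charges are gone.

Which bonds have to change to get from one to the other? C2-C4 forms and C6-C4 breaks, so the imine group moves from C6 to the neighbouring carbon. C2-O3 drops to a single bond, and C2-C6 rises to a double bond. At the saddle point the reacting atoms C2, C4 and C6 form a ring of three atoms.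

On what footing do the energies stand? For what comes next, the level is B3LYP-D3(BJ)/def2-SVP in the gas phase and the energies are given in electronic energy, unless something else is named; a barrier is counted from the minimum at the reactant end of the path. The other levels are single points on the stationary points found at the geometry's own level.

How high is the barrier, and what does each level make of it? The calculation gives this result: with the saddle point and the minima on both sides kept as optimised at B3LYP-D3(BJ)/def2-SVP, the barrier in electronic energy above the minimum at the reactant end of the path in the gas phase comes to 11.2 kcal/mol at B3LYP-D3(BJ)/def2-SVP, 10.1 kcal/mol at M06-2X/def2-TZVP and 12.1 kcal/mol at ωB97M-V/def2-TZVP.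

What of the energy between the two ends of the path? At the geometry's own level the calculation gives a -59.1 kcal/mol reaction energy in electronic energy between the minima at the two ends of the path at B3LYP-D3(BJ)/def2-SVP in the gas phase. The next level gives a -54.0 kcal/mol reaction energy in electronic energy between the minima at the two ends of the path at M06-2X/def2-TZVP//B3LYP-D3(BJ)/def2-SVP in the gas phase. The third gives a -51.2 kcal/mol reaction energy in electronic energy between the minima at the two ends of the path at ωB97M-V/def2-TZVP//B3LYP-D3(BJ)/def2-SVP in the gas phase.

How does the barrier of this one saddle point move against the geometry's own level? By the calculation, going from B3LYP-D3(BJ)/def2-SVP to M06-2X/def2-TZVP//B3LYP-D3(BJ)/def2-SVP, in electronic energy in the gas phase, lowers the barrier, counted from the minimum at the reactant end of the path, by 1.1 kcal/mol. For the other level, going from B3LYP-D3(BJ)/def2-SVP to ωB97M-V/def2-TZVP//B3LYP-D3(BJ)/def2-SVP, in electronic energy in the gas phase, moves the barrier, counted from the minimum at the reactant end of the path, by 0.9 kcal/mol, which counts as about the same.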